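`Fc1c(F)c(F)c([N:2]=[N+:7]=[N-:6])c(F)c1F.CO/[CH:1]=[CH:5]/C`

Two bonds have to be made, N2-C5 and N6-C1, and the drawing shows none broken outright: `Fc1c(F)c(F)c([N:2]=[N+:7]=[N-:6])c(F)c1F.CO/[CH:1]=[CH:5]/C>>CO[C@H:1]1[N:6]=[N:7][N:2](c2c(F)c(F)c(F)c(F)c2F)[C@@H:5]1C`. Take nothing on trust and check that drawing atom by atom. N2 is the azide nitrogen bonded to the ring that carries five fluorine atoms. N7 is the middle nitrogen, with the formal positive charge, and N6 is the terminal one, with the formal negative charge. In the alkene, C1 carries the methoxy group and C5 the methyl group, and a double bond joins the two. The labels fix the pairing: the nitrogen that bears the ring goes to the carbon that bears the methyl group, and the terminal nitrogen goes to the carbon that bears the methoxy group. The product as drawn holds a five-membered ring. Going round it, one meets C1, N6, N7, N2 and C5, and the formal charges are gone. C1-C5 drops to a single bond. N2-N7 drops to a single bond as well. N6-N7 is drawn as a double bond on both sides of the arrow. C1 and C5 are stereocentres in the drawn product.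

The step drawn here, read from left to right, is a 1,3-dipolar cycloaddition of an azide to an alkene. The path has a single stage. The level is B3LYP-D3(BJ)/def2-SVP in the gas phase, the energies are given in electronic energy and a barrier is counted from the complex of the two partners, unless something else is named. The bond orders are of Wiberg's kind, in the IAO basis and the charges are IAO charges.

Now the two pairs of atoms, N2 with C5 and N6 with C1. What distance and what bond order does each pair show on the reactant side of the transition state? Once 23% of the stretch of the path in which the bonds change lies behind, the electronic energy at B3LYP-D3(BJ)/def2-SVP in the gas phase has come to 21.2 kcal/mol above the complex of the two partners; N2-C5 measures 2.34 Å (bond order 0.14), N6-C1 measures 2.39 Å (0.16).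

Where on that stretch does the transition state itself lie? The transition state lies at 43% of the stretch of the path in which the bonds change. And how far have the bond changes come at that saddle point? Judged by how far the bond changes have come at the transition state, 35% on average (under 40% early, over 60% late), the transition state is early; the per cent of the stretch says where it lies on the way, which is another measure. How high does it stand? Computed, the step has a barrier of 23.9 kcal/mol in electronic energy above the complex of the two partners at B3LYP-D3(BJ)/def2-SVP in the gas phase. Beside it stands a barrier of 27.8 kcal/mol in electronic energy above the complex of the two partners at ωB97M-V/def2-TZVP//B3LYP-D3(BJ)/def2-SVP in the gas phase.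

A sceptic still wants to see the new bonds themselves: what do N2-C5 and N6-C1 measure on the product side of the transition state, and what bond orders do they carry there? Once 76% of the stretch of the path in which the bonds change lies behind, the electronic energy at B3LYP-D3(BJ)/def2-SVP in the gas phase has come to 11.5 kcal/mol above the complex of the two partners; N2-C5 measures 1.85 Å (bond order 0.69), N6-C1 measures 1.77 Å (0.75). From the point at 76% of that stretch the energy has 28.0 kcal/mol yet to fall to the minimum at the product end of the path. For the step as drawn, the calculation gives a -16.5 kcal/mol reaction energy in electronic energy between the minima at the two ends of the path at B3LYP-D3(BJ)/def2-SVP in the gas phase. B3LYP-D3(BJ)/def2-SVP puts this step's reaction energy too high: on the same geometries ωB97M-V/def2-TZVP gives -24.0 kcal/mol.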